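`COC(=O)[CH:1](C(=O)OC)[CH2:6][O:5][C:8](C)=[O:4]`

C1 carries a hydrogen, H1, and two methyl ester groups, and it is bonded to the methylene carbon C6. C6 holds the oxygen O5 of an acetate group, whose carbonyl carbon is C8 and whose carbonyl oxygen is O4. H1 and O4 thus belong to different ends of the same molecule.

What happens to these atoms? The step as drawn is `COC(=O)[CH:1](C(=O)OC)[CH2:6][O:5][C:8](C)=[O:4]>>COC(=O)[C:1](C(=O)OC)=[CH2:6].C[C:8](=[O:5])[OH:4]`.

As drawn, from left to right, this step is an ester pyrolysis (syn elimination of an acid from a carboxylic or carbonic ester).

Which bonds change? Reading the two sides, H1-O4 forms, while H1-C1 and C6-O5 break. C1-C6 rises to a double bond, O5-C8 gains double-bond character, and C8-O4 drops to a single bond.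

Where do the structures of the calculation come from? The saddle point and the minima on both sides were optimised at B3LYP-D3(BJ)/def2-SVP, and at that saddle point the reacting atoms form a ring of six atoms. Each further level in this text is a single point on those geometries.

That leaves three questions. How high is the barrier at the geometry's own level, what do the single points give, and how far does each of them stand from the geometry's own level?

Here the level is B3LYP-D3(BJ)/def2-SVP in the gas phase, energies are told in electronic energy and a barrier is measured from the reactant at its lowest located minimum, save where something else is named. The calculation places the step at a 33.1 kcal/mol barrier in electronic energy above the reactant at its lowest located minimum at B3LYP-D3(BJ)/def2-SVP in the gas phase.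

What do the single points give? The first of them has a 37.2 kcal/mol barrier in electronic energy above the reactant at its lowest located minimum at M06-2X/6-311+G(d,p)//B3LYP-D3(BJ)/def2-SVP in the gas phase. The second comes out with a 36.1 kcal/mol barrier in electronic energy above the reactant at its lowest located minimum at ωB97M-V/def2-TZVP//B3LYP-D3(BJ)/def2-SVP in the gas phase. The third has a 35.7 kcal/mol barrier in electronic energy above the reactant at its lowest located minimum at ωB97X-D/def2-TZVP//B3LYP-D3(BJ)/def2-SVP in the gas phase.

And what separates the two sides once the acid has left? The geometry's own level has a reaction energy that comes to 19.3 kcal/mol in electronic energy between the separate, relaxed molecules of the two sides at B3LYP-D3(BJ)/def2-SVP in the gas phase. The first single point has a reaction energy that comes to 17.8 kcal/mol in electronic energy between the separate, relaxed molecules of the two sides at M06-2X/6-311+G(d,p)//B3LYP-D3(BJ)/def2-SVP in the gas phase. The second comes out with a reaction energy that comes to 16.8 kcal/mol in electronic energy between the separate, relaxed molecules of the two sides at ωB97M-V/def2-TZVP//B3LYP-D3(BJ)/def2-SVP in the gas phase. The third has a reaction energy that comes to 15.3 kcal/mol in electronic energy between the separate, relaxed molecules of the two sides at ωB97X-D/def2-TZVP//B3LYP-D3(BJ)/def2-SVP in the gas phase.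

How far, then, does each single-point barrier stand from the one at the geometry's own level? For the first of them, going from B3LYP-D3(BJ)/def2-SVP to M06-2X/6-311+G(d,p)//B3LYP-D3(BJ)/def2-SVP, in electronic energy in the gas phase, raises the barrier, counted from the reactant at its lowest located minimum, by 4.1 kcal/mol. For the second, going from B3LYP-D3(BJ)/def2-SVP to ωB97M-V/def2-TZVP//B3LYP-D3(BJ)/def2-SVP, in electronic energy in the gas phase, raises the barrier, counted from the reactant at its lowest located minimum, by 3.0 kcal/mol. For the third, going from B3LYP-D3(BJ)/def2-SVP to ωB97X-D/def2-TZVP//B3LYP-D3(BJ)/def2-SVP, in electronic energy in the gas phase, raises the barrier, counted from the reactant at its lowest located minimum, by 2.6 kcal/mol.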